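Three bonds are at stake in `Fc1cc(F)cc([N:4]=[C:9]=[N:8]c2cc(F)cc(F)c2)c1.[O:10]=[CH:7][OH:5]>>Fc1cc(F)cc([NH:4]/[C:9](=[N:8]/c2cc(F)cc(F)c2)[O:10][CH:7]=[O:5])c1`: N4-H5 and C9-O10 have to form, and O5-H5 has to break. As drawn, from left to right, this step is an addition of a carboxylic acid to a carbodiimide over a ring of six, giving the O-acylisourea.

Look at what each side holds. In the left-hand molecule C9 stands between N4 and N8, and each of these two nitrogens carries a benzene ring with two fluorines. In the acid, H5 is bonded to O5, and O10 is the doubly bonded oxygen on C7. Watch these two oxygens carefully: O10 is the one that bonds to C9, and O5 is the one that loses H5. So H5 moves from O5 to N4, and C7 stays bonded to both oxygens. N4-C9 drops to a single bond, O10-C7 drops to a single bond, and C7-O5 rises to a double bond. Trace the atoms H5, N4, C9, O10, C7 and O5 in that order, and you have the ring just named.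

Now we walk along the path, from the reactant end to the product end. For the numbers, the level is B3LYP-D3(BJ)/def2-SVP in the gas phase, the energies are given in electronic energy and a barrier is counted from the complex of the two partners, unless something else is named. Charges are IAO charges and bond orders are Wiberg bond orders in the IAO basis.

Look at H5 and at the pair C9 and O10: at 24% of the stretch of the path in which the bonds change, the electronic energy at B3LYP-D3(BJ)/def2-SVP in the gas phase is 8.1 kcal/mol above the complex of the two partners, with N4-H5 at 1.59 Å (bond order 0.19), C9-O10 at 2.32 Å (0.07), O5-H5 at 1.02 Å (0.66).

Where does the transition state lie? The transition state is reached at 51% of the stretch of the path in which the bonds change. How high is that point? In the calculation the climb comes out as a barrier of 15.1 kcal/mol at B3LYP-D3(BJ)/def2-SVP in the gas phase, in electronic energy, above the complex of the two partners, and beside it stands a barrier of 17.4 kcal/mol at ωB97M-V/def2-TZVP//B3LYP-D3(BJ)/def2-SVP in the gas phase, in electronic energy, above the complex of the two partners.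

How far has the change gone by then? The three forming and breaking bonds have made 44% of their change in bond order at the transition state, on average: by that measure (under 40% early, over 60% late) it is central; where it lies on the way, in per cent of the stretch, is another measure.

Do N4-H5 and O5-H5 change together, or one after the other? Along the path N4-H5 and O5-H5 change together. And how do the bonds stand against each other at the transition state? N4-H5 and O5-H5 are about equally far along at the transition state, and at the transition state, O5-H5 is further along than C9-O10. Where along the stretch does C9-O10 reach its midpoint? C9-O10 is half changed at 64% of the stretch of the path in which the bonds change. The path runs in one stage.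

Look once more at H5 and at C9-O10: at 98% of the stretch of the path in which the bonds change, the electronic energy at B3LYP-D3(BJ)/def2-SVP in the gas phase is 1.6 kcal/mol below the complex of the two partners, with N4-H5 at 1.02 Å (bond order 0.79), C9-O10 at 1.47 Å (0.86), O5-H5 at 1.68 Å (0.09). At 98% of that stretch the path is not yet at its end: the energy there lies 4.8 kcal/mol above the minimum at the product end of the path. The calculation gives a -6.4 kcal/mol reaction energy at B3LYP-D3(BJ)/def2-SVP in the gas phase, in electronic energy, between the minima at the two ends of the path.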